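`c1ccc(-c2cc[n:9]cc2)cc1.C[C:1](=[O:4])[O:5][OH:7]`

Start with the groups at the reacting atoms. You have a ring nitrogen, N9, in one molecule, and in the other an oxygen-oxygen single bond, O7-O5, next to a carbonyl carbon, C1. Here is the step as drawn: `c1ccc(-c2cc[n:9]cc2)cc1.C[C:1](=[O:4])[O:5][OH:7]>>c1ccc(-c2cc[n+:9]([O-:7])cc2)cc1.C[C:1]([OH:4])=[O:5]`. The step drawn here, read from left to right, is an oxidation of a pyridine at nitrogen to its N-oxide by a peracid.

What are the two molecules on the left? The first, `c1ccc(-c2cc[n:9]cc2)cc1`, is a six-membered pyridine ring with a phenyl group on the carbon across the ring from N9. The second, `C[C:1](=[O:4])[O:5][OH:7]`, is peracetic acid: a methyl group sits on C1, O4 is the carbonyl oxygen, and a chain of O5, O7 and H7 hangs on C1. And on the right? The molecule `[O-:7][n+:9]1ccc(-c2ccccc2)cc1` carries O7 on N9, with a formal positive charge drawn on N9 and a formal negative charge on O7. Its partner, `C[C:1](=[O:5])[OH:4]`, is acetic acid, with the former H7 on O4 and with O5 as the carbonyl oxygen.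

Which bonds are new on the product side? Two: N9-O7 forms, and H7-O4 forms. Which are gone? Two as well: O7-H7 breaks, and O7-O5 breaks. What happens at C1, where nothing forms or breaks? C1-O4 drops to a single bond, and O5-C1 rises to a double bond.

A reaction energy here is the product side's energy less the reactant side's, taken between the separate, relaxed molecules of the two sides; the level is B3LYP-D3(BJ)/def2-SVP in the gas phase, for geometries and harmonic frequencies too; throughout this class two molecules become two others. The electronic reaction energy of this step, -26.2 kcal/mol, becomes -25.6 kcal/mol with zero-point energy: the correction amounts to +0.6 kcal/mol. Zero-point energy is what vibrations hold even at absolute zero: the correction is the product side's zero-point energy less the reactant side's. Over 2,071 computed steps of every class in which two molecules become two others (up to 23 non-hydrogen atoms), the median of the corrections is +1.2 kcal/mol and four in five fall between -0.2 kcal/mol and +1.8 kcal/mol; where no class is known, add 1.2 kcal/mol to the electronic reaction energy and keep a margin of 1.4 kcal/mol. A step run backwards has the opposite correction, though, so that estimate holds only for steps like those counted. In this one class 58 steps are counted: median correction +0.6 kcal/mol, four fifths of them between +0.5 kcal/mol and +0.7 kcal/mol; this step's own correction lies inside that range. With the class known, add 0.6 kcal/mol to a further step's electronic reaction energy to get the one with zero-point energy, with a margin of 0.1 kcal/mol (how far that range reaches from its median); both margins are on the correction between the two kinds of energy, neither on the level's own error. On this step, by the count of molecules alone, -26.2 kcal/mol plus 1.2 kcal/mol gives -25.0 kcal/mol, 0.6 kcal/mol from the computed -25.6 kcal/mol: inside the count's margin of 1.4 kcal/mol. With the class's median, -26.2 kcal/mol plus 0.6 kcal/mol, the estimate for this step, -25.6 kcal/mol, meets the computed value to the tenth; of the two the class's rule lands nearer.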